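The forecaster had the drawn structures and the list of bonds that change, and no number of the calculation. The step as drawn is `N#C[C@H:5]1[C:1](=O)[CH:4]=[C:2]1c1ccccn1>>N#C/[CH:5]=[C:2](\c1ccccn1)[CH:4]=[C:1]=O`. The ring of the reactant has four atoms. C1 is the carbonyl carbon, C2 bears the pyridyl ring, and C5 bears the cyano group and a hydrogen. C1-C5 breaks, C1-C4 rises to a double bond, C2-C5 rises to a double bond, and C4-C2 drops to a single bond. The step drawn here, read from left to right, is an electrocyclic ring opening of a cyclobutenone to a vinylketene.

What can anyone say from that alone about the transition state and the height of the climb? The forecaster pictured C1-C5 lengthening while the ring twisted and the pi system reorganized. The forecaster reasoned that the pyridyl ring on C2 should bring the barrier somewhat below that of an unsubstituted ring, because the reorganizing pi system would gain delocalization at the transition state. It expected the cyano group on C5 to add no great penalty. It also expected C1-C5 at the transition state to be stretched to a point between an intact bond and a separated pair, and it concluded that the transition state would be central.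

Before any height can be judged, its zero has to be fixed: barriers are counted from the minimum at the reactant end of the path; unless something else is named they are given in free energy (low modes after Grimme, 1 M), in the gas phase, at ωB97M-V/def2-TZVP//B3LYP-D3(BJ)/def2-SVP. How high is the climb, then? The calculation gives a 19.8 kcal/mol barrier in free energy (low modes after Grimme, 1 M) above the minimum at the reactant end of the path at ωB97M-V/def2-TZVP//B3LYP-D3(BJ)/def2-SVP in the gas phase. The blind forecast of 27.0 kcal/mol for the barrier in free energy (low modes after Grimme, 1 M) above the minimum at the reactant end of the path at ωB97M-V/def2-TZVP//B3LYP-D3(BJ)/def2-SVP in the gas phase came out 7.2 kcal/mol too high. What about the product? The step as a whole comes with a -3.6 kcal/mol reaction energy in free energy (low modes after Grimme, 1 M) between the minima at the two ends of the path at ωB97M-V/def2-TZVP//B3LYP-D3(BJ)/def2-SVP in the gas phase.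

Now the bond that breaks: what does it measure? The optimised geometry opens with C1-C5 measuring 1.60 Å at the reactant end of the path, and next comes C1-C5 measuring 2.13 Å at the transition state. The forecast of 2.12 Å for C1-C5 came out 0.01 Å too short, which counts as a hit.

A scale is needed for the next two questions. Charges are IAO charges and bond orders are Wiberg bond orders in the IAO basis, at B3LYP-D3(BJ)/def2-SVP. The two atoms of the breaking bond begin with 0.39 e on C1 at the reactant end of the path and -0.21 e on C5. Then come 0.42 e on C1 at the transition state and -0.31 e on C5. How much of the breaking bond is left at the saddle point? There the calculation shows a bond order of 0.39 for C1-C5, and C1-C5 stands at 58% of its change in bond order. The other three bonds show a bond order of 1.30 for C1-C4, a bond order of 1.19 for C2-C5 and a bond order of 1.43 for C4-C2. And the shape of the path? Along the path the bonds change in one stage. Where, finally, does the saddle point lie? The blind forecast that the transition state would be central holds: the transition state is central.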